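Let us put the step on the board and read what sits where: `C[C:7](=[O:8])/[C:4](C#N)=[C:6](/C)[CH3:1]>>C/[C:7]([OH:8])=[C:4](\C#N)[C:6](C)=[CH2:1]`. On the left, C7 carries the carbonyl oxygen O8 and a methyl group. Its neighbour C4 carries the cyano group and is double-bonded to C6. C6 in turn carries two methyl groups, and one of these is C1, which bears H1. On the right, O8 carries the former H1, C4 is double-bonded to C7, and C1 is a methylene end on C6. So H1-C1 breaks and H1-O8 forms. In the drawing, C1-C6 and C4-C7 rise to double bonds, while C6-C4 and C7-O8 drop to single bonds.

The step drawn here, read from left to right, is a [1,5] sigmatropic shift of hydrogen from a methyl group, cis to the carbonyl group, to the oxygen of an enone or enal, giving a dienol.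

What should we anticipate from the drawing alone? The forecaster reasoned that a carbon-hydrogen bond of a methyl group would have to break. It thought the cyano and carbonyl groups would lower the barrier somewhat. The forecaster expected the dienol to lie above the ketone. It reasoned that the transition state should therefore lie past the midpoint. The forecaster pictured the hydrogen shared between carbon and oxygen in a single concerted motion. It concluded that the two bonds should change together and that the path should run in one stage.

Now to the calculation, and our ground rules for it: barriers are counted from the minimum at the reactant end of the path; unless something else is named they are given in electronic energy, in the gas phase, at B3LYP-D3(BJ)/def2-SVP. By bond order is meant the Wiberg bond order in the IAO basis, by charge the IAO charge.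

We put our finger on H1, between C1 and O8. 25% into the stretch of the path in which the bonds change, the electronic energy at B3LYP-D3(BJ)/def2-SVP in the gas phase stands at 16.8 kcal/mol above the minimum at the reactant end of the path; H1-O8 is 1.59 Å long (bond order 0.12), H1-C1 is 1.13 Å long (0.77).

Where does the transition state lie? The transition state comes at 46% of the stretch of the path in which the bonds change. The blind forecast that the transition state would be late does not hold: judged by how far the bond changes have come at the transition state, 53% on average (under 40% early, over 60% late), the transition state is central; the per cent of the stretch says where it lies on the way, which is another measure.

How high is the top of the climb? The computed step has a barrier of 28.8 kcal/mol in electronic energy above the minimum at the reactant end of the path at ωB97M-V/def2-TZVP//B3LYP-D3(BJ)/def2-SVP in the gas phase. Along the path itself, the climb comes out as a barrier of 25.9 kcal/mol in electronic energy above the minimum at the reactant end of the path at B3LYP-D3(BJ)/def2-SVP in the gas phase. The blind forecast of 40.0 kcal/mol for the barrier in electronic energy above the minimum at the reactant end of the path at B3LYP-D3(BJ)/def2-SVP in the gas phase came out 14.1 kcal/mol too high.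

Do the two bonds change together or one after the other? At the transition state, H1-C1 and H1-O8 are about equally far along. H1-C1 is half changed at 44% of the stretch of the path in which the bonds change, and H1-O8 is half changed at 46% of that stretch. The blind forecast that the two bonds would change together along the path is left without a verdict here.

Turning to the profile as a whole, the forecast that the path would run in one stage holds: the path runs in one stage.

We move on to the far side of the saddle and keep our eyes on H1-O8 and H1-C1. 73% into the stretch of the path in which the bonds change, the electronic energy at B3LYP-D3(BJ)/def2-SVP in the gas phase stands at 17.4 kcal/mol above the minimum at the reactant end of the path; H1-O8 is 1.00 Å long (bond order 0.70), H1-C1 is 1.69 Å long (0.13). The point at 73% of that stretch is not the path's end: its energy stands 7.9 kcal/mol above the minimum at the product end of the path. The calculation gives a 9.5 kcal/mol reaction energy in electronic energy between the minima at the two ends of the path at B3LYP-D3(BJ)/def2-SVP in the gas phase.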